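Read `CCC(=O)/[CH:8]=[CH:1]\[O:9][CH2:3]/[CH:6]=[CH:4]/C` from the middle outward. O9 is an ether oxygen between two unsaturated arms. One arm is a vinyl unit, C1 and C8, and C8 carries a propanoyl ketone. The other arm is a crotyl group: the methylene C3 on oxygen, then C6, then C4 with its methyl group. In the product `CCC(=O)[C@@H:8]([C@@H:4](C)[CH:6]=[CH2:3])[CH:1]=[O:9]` the carbon chain has been rejoined. C8-C4 forms and O9-C3 breaks. C1-O9 rises to a double bond, giving an aldehyde, and C3-C6 rises to a double bond, giving a terminal vinyl group. C8-C1 drops to a single bond, and so does C6-C4. C8 and C4 both end up as stereocentres, next to each other. At the transition state the reacting atoms form a ring of six atoms, a chair in the calculation.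

How high is the climb to that chair, and which number is meant when someone quotes it? A convention comes before any answer: unless something else is named, an energy here is an electronic energy at ωB97M-V/def2-TZVP on geometries from B3LYP-D3(BJ)/def2-SVP in the gas phase, and a barrier is counted from the reactant at its lowest located minimum. On that footing the saddle point shows a barrier of 29.9 kcal/mol in electronic energy above the reactant at its lowest located minimum at ωB97M-V/def2-TZVP//B3LYP-D3(BJ)/def2-SVP in the gas phase.

What does each thermal correction do to this figure? Start with the vibrations at rest: going from electronic energy to electronic energy with zero-point energy at B3LYP-D3(BJ)/def2-SVP in the gas phase lowers the barrier, counted from the reactant at its lowest located minimum, by 1.5 kcal/mol. The corrected value is a barrier of 28.5 kcal/mol in electronic energy with zero-point energy above the reactant at its lowest located minimum at ωB97M-V/def2-TZVP//B3LYP-D3(BJ)/def2-SVP in the gas phase. For the next kind, going from electronic energy to enthalpy at B3LYP-D3(BJ)/def2-SVP in the gas phase lowers the barrier, counted from the reactant at its lowest located minimum, by 1.9 kcal/mol, and the result is a barrier of 28.1 kcal/mol in enthalpy above the reactant at its lowest located minimum at ωB97M-V/def2-TZVP//B3LYP-D3(BJ)/def2-SVP in the gas phase. Then comes the free energy, where going from electronic energy to free energy (harmonic, 1 atm) at B3LYP-D3(BJ)/def2-SVP in the gas phase moves the barrier, counted from the reactant at its lowest located minimum, by 0.0 kcal/mol, which counts as about the same.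

Soft vibrations are the weak spot of a harmonic free energy. The treatment after Grimme lets the entropy of each vibration lie between that of a harmonic oscillator and that of a free rotor, moving toward the rotor as the vibration gets softer, while zero-point energy and enthalpy remain harmonic. With it, going from electronic energy to free energy (low modes after Grimme, 1 atm) at B3LYP-D3(BJ)/def2-SVP in the gas phase moves the barrier, counted from the reactant at its lowest located minimum, by 0.5 kcal/mol, which counts as about the same.

From where is the climb counted? The open-chain ether has many shapes, and the path from the saddle point ends in a minimum of its own on the reactant side. Counted from there, the computed figure is a barrier of 26.3 kcal/mol in electronic energy above the minimum at the reactant end of the path at ωB97M-V/def2-TZVP//B3LYP-D3(BJ)/def2-SVP in the gas phase.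

Last comes the standard state, and what a chemist takes away for this rearrangement is a barrier of 29.4 kcal/mol in free energy (low modes after Grimme, 1 M) above the reactant at its lowest located minimum at ωB97M-V/def2-TZVP//B3LYP-D3(BJ)/def2-SVP in the gas phase.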